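Look at the molecule with me, starting from what is drawn. The reactant is `O=[CH:7][C:2]#[C:6]CO`. C7 is the carbon of an aldehyde group: it carries a double bond to oxygen, the hydrogen H7, and a single bond to C2. C2 and C6 are the two carbons of a triple bond. On the other side of C6 sits a methylene group that bears a hydroxyl group. The product is `O=[C:7]=[C:2]=[CH:6]CO`. There the former H7 stands on C6, and oxygen, C7, C2 and C6 are drawn as one chain of double bonds.

Which bonds have to change? You can read them straight off the two drawings. C7-H7 breaks. C6-H7 forms. C2-C7 rises to a double bond, and C6-C2 drops to a double bond. The hydroxymethyl group takes no part in the drawn changes. What ring do the reacting atoms trace? H7 leaves C7 and arrives at C6, with C2 between the two carbons, so H7, C7, C2 and C6 make up a ring of four atoms at the transition state.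

That leaves you with questions that the drawings cannot settle. Does the hydrogen travel in one go, or is there a stop on the way? Where on the path does the transition state lie? How far have the two bonds to H7 come when the top is reached? And how high is that top?

Two conventions are needed for the walk along the path. For the energies, unless something else is named, an energy here is an electronic energy at B3LYP-D3(BJ)/def2-SVP in the gas phase, and a barrier is counted from the minimum at the reactant end of the path. For the bonds, the bond orders are of Wiberg's kind, in the IAO basis.

Take the question of a stop on the way: the calculation finds that the path runs in one stage. Now put your eye on H7, between the carbon it leaves and the carbon it goes to, and ask where the energy peaks. The calculation gives the place: the transition state lies at 33% of the stretch of the path in which the bonds change. Look at both bonds to H7 at that spot: 33% into the stretch of the path in which the bonds change, the electronic energy at B3LYP-D3(BJ)/def2-SVP in the gas phase stands at 78.1 kcal/mol above the minimum at the reactant end of the path; C6-H7 is 1.55 Å long (bond order 0.22), C7-H7 is 1.29 Å long (0.54). How is such a position to be judged? By the calculation's count, judged by how far the bond changes have come, the transition state is early. And which of the two bonds to H7 has changed further there? The bond orders tell you that at the transition state, C7-H7 is further along than C6-H7.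

How high is the top, then? The path's own summit corresponds to a barrier of 78.1 kcal/mol in electronic energy above the minimum at the reactant end of the path at B3LYP-D3(BJ)/def2-SVP in the gas phase. On the same geometries the second level of theory gives a barrier of 76.0 kcal/mol in electronic energy above the minimum at the reactant end of the path at ωB97M-V/def2-TZVP//B3LYP-D3(BJ)/def2-SVP in the gas phase.

Now go on past the summit, toward the product end, and keep watching the same hydrogen. What is there to look at next? The distance of H7 from C7, its distance from C6, and the energy that remains above the starting minimum. Close to the end of the stretch the calculation places the atoms like this: 92% into the stretch of the path in which the bonds change, the electronic energy at B3LYP-D3(BJ)/def2-SVP in the gas phase stands at 43.7 kcal/mol above the minimum at the reactant end of the path; C6-H7 is 1.14 Å long (bond order 0.81), C7-H7 is 1.76 Å long (0.04).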